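The forecaster reasoned from the two drawn structures and asked which end of one would meet which end of the other. The reaction as drawn is `[CH2:5]=[N+:3]=[N-:8].C[C:1](C(=O)C(F)(F)F)=[CH2:9]>>C[C@@:1]1(C(=O)C(F)(F)F)[CH2:5][N:3]=[N:8][CH2:9]1`. The step drawn here, read from left to right, is a 1,3-dipolar cycloaddition of a diazo compound to an alkene. In the drawing, partner A is `[CH2:5]=[N+:3]=[N-:8]`, which bears N3, C5 and N8, and partner B is `[CH2:9]=[C:1](C)C(=O)C(F)(F)F`, which bears C1 and C9. Partner A is a chain of three atoms, with the carbon C5 at one end, N3 in the middle and N8 at the other end. Partner B carries its double bond between C1 and C9; C1 also bears a methyl group and the trifluoroacetyl group, and C9 is a methylene end. Two bonds form, C5-C1 and N8-C9, and a ring of five atoms closes, made up of C1, C5, N3, N8 and C9. C1-C9 drops to a single bond, and so does C5-N3. In the product, C1 has four carbon neighbours.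

The forecaster judged that the trifluoroacetyl group would make the double bond of partner B strongly electron-poor. It reasoned that the filled orbital of partner A would therefore meet the empty orbital of partner B. The forecaster expected that empty orbital to have a smaller coefficient at C1 than at C9. It concluded that delivering C5 to C1 would work against that polarisation. The forecaster expected the barrier to carry this mismatch and the cost of bringing two molecules together. The forecaster expected C5-C1 to be the longer forming bond at the transition state, because C1 should become quaternary and should stand at the wrong position electronically. The forecaster reasoned that N8-C9 would be the shorter, since it would run to the open terminal carbon. It judged that both distances would stay distant from their final values, so it concluded that the transition state should be early.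

In the calculation, the path runs in one stage. For the energies, here the level is B3LYP-D3(BJ)/def2-TZVP//B3LYP-D3(BJ)/def2-SVP in the gas phase, energies are told in free energy (low modes after Grimme, 1 atm) and a barrier is measured from the separated molecules, save where something else is named. Between the two sides of the reaction lies a -6.2 kcal/mol reaction energy between the separate, relaxed molecules of the two sides, in free energy (low modes after Grimme, 1 atm) at B3LYP-D3(BJ)/def2-TZVP//B3LYP-D3(BJ)/def2-SVP in the gas phase. Among the frontier orbitals of the separated partners, the gap from the HOMO of partner A to the LUMO of partner B at B3LYP-D3(BJ)/def2-SVP, 3.7 eV, is smaller than the gap from the HOMO of partner B to the LUMO of partner A at B3LYP-D3(BJ)/def2-SVP, 6.5 eV. The first figure for the climb is a barrier of 8.7 kcal/mol above the separated molecules, in electronic energy at B3LYP-D3(BJ)/def2-SVP in the gas phase. Bending the two partners into the geometry of the saddle point has a price, and the electronic distortion energy of partner A at B3LYP-D3(BJ)/def2-SVP in the gas phase, 20.8 kcal/mol, is larger than that of partner B, 8.5 kcal/mol. Against that price stands an electronic interaction energy of -20.6 kcal/mol between the two distorted partners at the transition state at B3LYP-D3(BJ)/def2-SVP in the gas phase. The 20.8 kcal/mol of electronic energy to distort partner A, the 8.5 kcal/mol of electronic energy to distort partner B and the electronic interaction energy of -20.6 kcal/mol between them add up to the barrier of 8.7 kcal/mol in electronic energy above the separated molecules at B3LYP-D3(BJ)/def2-SVP in the gas phase. The full climb comes out as a barrier of 26.5 kcal/mol above the separated molecules, in free energy (low modes after Grimme, 1 atm) at B3LYP-D3(BJ)/def2-TZVP//B3LYP-D3(BJ)/def2-SVP in the gas phase. The blind forecast of 27.0 kcal/mol for the barrier in free energy (low modes after Grimme, 1 atm) above the separated molecules at B3LYP-D3(BJ)/def2-TZVP//B3LYP-D3(BJ)/def2-SVP in the gas phase came out 0.5 kcal/mol too high, which counts as a hit.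

The geometry of the saddle point comes next. The optimised structure has C5-C1 measuring 2.29 Å at the transition state. The forecast of 2.38 Å for C5-C1 came out 0.09 Å too long, which counts as a hit. The bond from the nitrogen end shows N8-C9 measuring 2.10 Å. The forecast of 2.28 Å for N8-C9 came out 0.18 Å too long. The finished ring has C5-C1 measuring 1.56 Å at the product end of the path and N8-C9 measuring 1.48 Å.

By bond order is meant the Wiberg bond order in the IAO basis, by charge the IAO charge, at B3LYP-D3(BJ)/def2-SVP. How far have the bonds changed at the saddle point? The two new bonds show a bond order of 0.31 for C5-C1 at the transition state and a bond order of 0.40 for N8-C9. The bonds of the starting molecules show a bond order of 1.32 for C5-N3, a bond order of 1.45 for C1-C9 and a bond order of 2.25 for N3-N8. C5-C1 stands at 33% of its change in bond order, and N8-C9 stands at 40% of its change in bond order. On average the two forming bonds stand at 36% of their change in bond order. The blind forecast that the transition state would be early holds: the saddle point is early. With the geometries unchanged, a better level, ωB97M-V/def2-TZVP, gives this step a reaction energy of -16.2 kcal/mol in free energy.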